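Here is the drawing that the forecaster started from: `C/[CH:9]=[N:2]/O.N/[N:1]=[CH:6]/[NH2:5]>>[H]/[N:5]=[CH:6]/[N:1](N)[N:2](O)[CH2:9]C`. Partner A is `[NH2:5]/[CH:6]=[N:1]/N`, which bears N1, N5, C6 and H5, and partner B is `C/[CH:9]=[N:2]/O`, which bears N2 and C9. What came to mind at once? The forecaster pictured partner A adding across the carbon-nitrogen double bond of partner B in one reorganisation.

Now read the drawing with me. In partner B, C9 and N2 share a double bond, N2 carries the hydroxy group and C9 carries the methyl group. In partner A, N1 and C6 share a double bond, N1 carries an amino group, and N5 is the nitrogen on C6 that bears H5. Which atoms have to move? H5 leaves N5 and lands on C9, and N1 joins N2. You can count the ring for yourself: the reacting atoms form a ring of six atoms. Two bonds form, C9-H5 and N2-N1, and N5-H5 breaks. N5-C6 rises to a double bond, while C6-N1 and C9-N2 each drop to a single bond.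

What would all that cost? The forecaster judged partner A electron-rich and expected N1 to attack once the hydrogen started to leave N5. It judged partner B a poor acceptor because C9 was not electron-poor. It reasoned that carrying a hydrogen from nitrogen to carbon in a cyclic shift would be expensive because C9 would have to rehybridise. It also expected both partners to lose conjugation. The forecaster thought the new nitrogen-nitrogen bond would pay back little of this. The forecaster reasoned that these costs should all go into the barrier.

And the shape? The forecaster expected N2-N1 to be well on its way yet still long because a weak bond would be forming on an atom with a lone pair. It expected N5-H5 to be stretched with H5 standing between N5 and C9. The forecaster concluded that the transition state would be central because bond making and bond breaking should be equally advanced and the overall change close to thermoneutral.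

Let us open the calculation at the transition state, which carries a single imaginary frequency of 504i cm-1. N5-H5 makes up 73% of the stretching of the three forming and breaking bonds in the imaginary mode, and N2-N1 makes up 7% of the stretching of the three forming and breaking bonds in the imaginary mode.

How high is the climb? For the ground rules, what follows is electronic energy at ωB97M-V/def2-TZVP on geometries from B3LYP-D3(BJ)/def2-SVP in the gas phase wherever nothing else is named, with each barrier counted from the complex of the two partners. The calculation gives a barrier of 43.7 kcal/mol in electronic energy above the separated molecules at B3LYP-D3(BJ)/def2-SVP in the gas phase. How does that split between the partners? The 69.3 kcal/mol of electronic energy to distort partner A, the 20.7 kcal/mol of electronic energy to distort partner B and the electronic interaction energy of -46.3 kcal/mol between them add up to the barrier of 43.7 kcal/mol in electronic energy above the separated molecules at B3LYP-D3(BJ)/def2-SVP in the gas phase. The electronic distortion energy of partner B at B3LYP-D3(BJ)/def2-SVP in the gas phase, 20.7 kcal/mol, is smaller than that of partner A, 69.3 kcal/mol. The main climb comes out as a barrier of 65.6 kcal/mol in electronic energy above the complex of the two partners at ωB97M-V/def2-TZVP//B3LYP-D3(BJ)/def2-SVP in the gas phase. The blind forecast of 36.0 kcal/mol for the barrier in electronic energy above the complex of the two partners at ωB97M-V/def2-TZVP//B3LYP-D3(BJ)/def2-SVP in the gas phase lies 29.6 kcal/mol under the calculated value. The path as a whole has a reaction energy in electronic energy between the minima at the two ends of the path at ωB97M-V/def2-TZVP//B3LYP-D3(BJ)/def2-SVP in the gas phase that comes to 23.1 kcal/mol. At this level, and between these minima, the overall change is more uphill than the forecaster's guess of close to thermoneutral.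

Now the geometry, beginning with the new nitrogen-nitrogen bond. The optimised structure has an N2-N1 distance of 2.18 Å at the transition state. The forecast of 1.85 Å for N2-N1 is 0.33 Å shorter than the calculated value. The product has an N2-N1 distance of 1.38 Å at the product end of the path.

What about the hydrogen on N5? The path opens with an N5-H5 distance of 1.02 Å at the reactant end of the path, and the transition state shows an N5-H5 distance of 1.58 Å at the transition state. The forecast of 1.30 Å for N5-H5 is 0.28 Å shorter than the calculated value. On the receiving carbon you find a C9-H5 distance of 1.20 Å.

Next come the bond orders: the charges are IAO charges and the bond orders are of Wiberg's kind, in the IAO basis, at B3LYP-D3(BJ)/def2-SVP. The transition state has a C9-H5 bond order of 0.66 at the transition state, an N2-N1 bond order of 0.34 and an N5-H5 bond order of 0.24. Put as progress, C9-H5 stands at 71% of its change in bond order, while N2-N1 stands at 33% of its change in bond order. N5-H5 stands at 73% of its change in bond order. Against the guess that making and breaking would be equally advanced, N2-N1 lags behind N5-H5, though C9-H5 keeps pace. On average the three forming and breaking bonds stand at 59% of their change in bond order. The blind forecast that the transition state would be central holds: this is a central transition state.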